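`Br[C:4]([CH:9]=[CH2:2])=[CH2:7].O=C[C:1](Cl)=[CH2:6]`

Let us start with the bonds. C2-C6 forms and C7-C1 forms; these are the two new carbon-carbon bonds. Look at the diene `Br[C:4]([CH:9]=[CH2:2])=[CH2:7]`, which bears bromine on C4, and at its partner `O=C[C:1](Cl)=[CH2:6]`, which bears chlorine and the aldehyde group on C1. In the diene, C2-C9 drops to a single bond and C4-C7 drops to a single bond, while C9-C4 rises to a double bond. In the partner, C6-C1 drops to a single bond. What do you get? You get `O=C[C@@:1]1(Cl)[CH2:7][C:4](Br)=[CH:9][CH2:2][CH2:6]1`, a six-membered carbocycle as drawn, with chlorine and the aldehyde group on one ring carbon.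

At the saddle point the reacting atoms form a ring of six atoms, the diene is s-cis and the approach is endo. The geometries of the saddle point and of the minima on both sides were optimised at B3LYP-D3(BJ)/def2-SVP in the gas phase; each further level is a single point on them.

Now the questions for you. How high is the barrier? How does its value depend on the level named beside it? To speak of energies you need a convention: what follows is electronic energy at B3LYP-D3(BJ)/def2-SVP in the gas phase wherever nothing else is named, with each barrier counted from the separated molecules.

Take the shifts one level after another. Begin with the dispersion term: at B3LYP-D3(BJ)/def2-SVP, in electronic energy, the D3(BJ) dispersion term lowers the barrier, counted from the separated molecules, by 9.7 kcal/mol. Then comes the other basis set with this same method: set against B3LYP-D3(BJ)/def2-SVP, B3LYP-D3(BJ)/6-31G(d)//B3LYP-D3(BJ)/def2-SVP moves the barrier, counted from the separated molecules, by 0.5 kcal/mol, which counts as about the same, both in electronic energy in the gas phase. What of a different method on the original basis set? Set against B3LYP-D3(BJ)/def2-SVP, PBE0-D3(BJ)/def2-SVP//B3LYP-D3(BJ)/def2-SVP lowers the barrier, counted from the separated molecules, by 1.7 kcal/mol, both in electronic energy in the gas phase. Two levels remain, and here is one of them: set against B3LYP-D3(BJ)/def2-SVP, M06-2X/def2-TZVP//B3LYP-D3(BJ)/def2-SVP raises the barrier, counted from the separated molecules, by 6.6 kcal/mol, both in electronic energy in the gas phase. And the other: set against B3LYP-D3(BJ)/def2-SVP, ωB97X-D/def2-TZVP//B3LYP-D3(BJ)/def2-SVP raises the barrier, counted from the separated molecules, by 7.8 kcal/mol, both in electronic energy in the gas phase.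

With the shifts in your notes, write down the barriers themselves: on the geometries optimised at B3LYP-D3(BJ)/def2-SVP, the saddle point's and those of the minima on both sides, the barrier in electronic energy above the separated molecules in the gas phase comes to 8.8 kcal/mol at B3LYP-D3(BJ)/def2-SVP, 18.5 kcal/mol at B3LYP/def2-SVP, 8.3 kcal/mol at B3LYP-D3(BJ)/6-31G(d), 15.4 kcal/mol at M06-2X/def2-TZVP, 7.1 kcal/mol at PBE0-D3(BJ)/def2-SVP and 16.6 kcal/mol at ωB97X-D/def2-TZVP.

And what does the reaction give back? Start at the geometry's own level, where the calculation finds a reaction energy in electronic energy between the separate, relaxed molecules of the two sides at B3LYP-D3(BJ)/def2-SVP in the gas phase that comes to -49.1 kcal/mol. With the dispersion term left out you have a reaction energy in electronic energy between the separate, relaxed molecules of the two sides at B3LYP/def2-SVP//B3LYP-D3(BJ)/def2-SVP in the gas phase that comes to -40.7 kcal/mol. The other basis set yields a reaction energy in electronic energy between the separate, relaxed molecules of the two sides at B3LYP-D3(BJ)/6-31G(d)//B3LYP-D3(BJ)/def2-SVP in the gas phase that comes to -48.8 kcal/mol. Next in your list stands a reaction energy in electronic energy between the separate, relaxed molecules of the two sides at PBE0-D3(BJ)/def2-SVP//B3LYP-D3(BJ)/def2-SVP in the gas phase that comes to -59.1 kcal/mol. Then you meet a reaction energy in electronic energy between the separate, relaxed molecules of the two sides at M06-2X/def2-TZVP//B3LYP-D3(BJ)/def2-SVP in the gas phase that comes to -47.6 kcal/mol. Your list closes with a reaction energy in electronic energy between the separate, relaxed molecules of the two sides at ωB97X-D/def2-TZVP//B3LYP-D3(BJ)/def2-SVP in the gas phase that comes to -48.4 kcal/mol.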